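`[cH:11]1[cH:10][n:5][n:2][cH:7][n:8]1.COB(OC)/[CH:4]=[CH:9]/C`

Which bonds have to be made and which broken, with C10-C9 and C7-C4 as your candidates, in `[cH:11]1[cH:10][n:5][n:2][cH:7][n:8]1.COB(OC)/[CH:4]=[CH:9]/C>>COB(OC)[C@@H:4]1[C@H:7]2[N:2]=[N:5][C@H:10]([CH:11]=[N:8]2)[C@H:9]1C`? As drawn, from left to right, this step is a Diels-Alder reaction of an azine with an alkene or allene. Start with the left side. The azine is a triazine, a six-membered ring of three carbons and three nitrogens, with one hydrogen on each carbon. Its partner is a dimethyl boronate of propene: C4 and C9 share the double bond, and the boron and the methyl group stand trans across it. What do you have to make? C10-C9 forms and C7-C4 forms, and these are the two new bonds. What is gone? No pair of atoms bonded on the left is parted on the right, but C9-C4 drops to a single bond. In the ring, C10-N5, N2-C7, C11-C10 and C7-N8 are drawn as single bonds on the right, while N5-N2 rises to a double bond and C11-N8 rises to a double bond. What sits at the reacting atoms? C4 carries the boron with its two methoxy groups, C9 carries the methyl group, and C7 and C10 carry one hydrogen each. And the right side? It is one bicyclic molecule with C7 and C10 as bridgeheads, joined by three two-atom bridges: N2 and N5, N8 and C11, C4 and C9. Both reaction energies are differences between the separate, relaxed molecules of the two sides, product side less reactant side; a single level serves throughout, B3LYP-D3(BJ)/def2-SVP in the gas phase, for geometries and harmonic frequencies too; throughout this class two molecules become one; 298.15 K, every species an ideal gas at 1 atm. The electronic reaction energy of this step, -13.4 kcal/mol, becomes 5.3 kcal/mol in free energy: the correction amounts to +18.7 kcal/mol. By itself the entropy term is +15.7 kcal/mol: of two molecules' translation and rotation only one molecule's is left in the product; beside the entropy term stands +3.0 kcal/mol of zero-point energy and thermal enthalpy. Class aside, over 22,021 computed steps in which two molecules become one, none larger than 28 non-hydrogen atoms, the corrections have their median at +18.1 kcal/mol; +16.1 kcal/mol to +19.7 kcal/mol holds four in five; so a step of no known class is estimated by its electronic reaction energy plus 18.1 kcal/mol, with 2.0 kcal/mol as the margin. The margin is too narrow for some kinds of joining, though, whose correction is only about 15 kcal/mol. In this class by itself 586 steps are counted: a median correction of +18.7 kcal/mol, with four in five from +17.4 kcal/mol to +20.2 kcal/mol; this step's own correction lies inside that range. On a further step of the class the estimate of the reaction energy in free energy is its electronic reaction energy plus 18.7 kcal/mol, give or take 1.5 kcal/mol (how far that range reaches from its median); the two margins come from how far the corrections scatter; the error of the level itself is in neither. Here the rule by the count of molecules yields 4.7 kcal/mol and the calculation 5.3 kcal/mol: a gap of 0.6 kcal/mol, inside that rule's margin of 2.0 kcal/mol. The class's rule on this step: -13.4 kcal/mol plus 18.7 kcal/mol gives 5.3 kcal/mol, which is the computed value to the tenth; here the class's rule comes nearer.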